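Bonds to make in `FC(F)[C:5]#[N+:6][N-:9]c1ccccc1.CS(=O)(=O)[C:4]#[N:2]>>CS(=O)(=O)[c:4]1[n:9](-c2ccccc2)[n:6][c:5](C(F)F)[n:2]1`: C5-N2 and N9-C4. As drawn, from left to right, this step is a 1,3-dipolar cycloaddition of a nitrile imine to a cyano group.

The left-hand molecule, `FC(F)[C:5]#[N+:6][N-:9]c1ccccc1`, has an open chain of three atoms, C5, N6 and N9, with a triple bond C5-N6 and a single bond N6-N9. N6 carries the formal plus charge and N9 the formal minus charge. A difluoromethyl group sits on C5 and a phenyl ring on N9, while N6 has no substituent. The partner, `CS(=O)(=O)[C:4]#[N:2]`, is methanesulfonyl cyanide: a sulfur with two oxygens and a methyl group, bonded to C4 of the cyano group. C4-N2 is a triple bond, and N2 is the bare terminal atom.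

The new bond C5-N2 joins the carbon end of the chain to the cyano nitrogen. The new bond N9-C4 joins the nitrogen end to the cyano carbon. The product, `CS(=O)(=O)[c:4]1[n:2][c:5](C(F)F)[n:6][n:9]1-c1ccccc1`, is a triazole, with a five-membered ring running C4, N9, N6, C5, N2 and back to C4.

Nothing breaks outright, and no atom leaves its partner. What goes are the triple bonds: with the ring drawn in localised bonds, C5-N6 and N2-C4 each drop to a double bond. The formal charges on N6 and N9 are gone as well, and the product is drawn neutral. N9 ends up with three single bonds, to N6, to C4 and to the phenyl ring.

Both levels are run on one set of geometries, from B3LYP-D3(BJ)/def2-SVP; a reaction energy is the difference between the separate, relaxed molecules of the two sides; the comparison is of electronic energies in the gas phase. The reaction energy of this step is -84.1 kcal/mol at B3LYP/def2-SVP, -92.6 kcal/mol at B3LYP-D3(BJ)/def2-SVP: a shift of -8.5 kcal/mol. Among the 76 steps counted for this class, the shift has a median of -6.4 kcal/mol, eight of ten from -7.6 kcal/mol to -4.6 kcal/mol; not among those counted, this step lies under that span. Given a further step of the class, its reaction energy at B3LYP/def2-SVP less 6.4 kcal/mol stands for the one at B3LYP-D3(BJ)/def2-SVP, usually to within 1.8 kcal/mol (how far that span reaches from its median); such a margin covers the move from one level to the other and says nothing of the error left at the second. On this step: -84.1 kcal/mol less 6.4 kcal/mol gives -90.5 kcal/mol; the value computed at B3LYP-D3(BJ)/def2-SVP is -92.6 kcal/mol, 2.1 kcal/mol away, outside the margin; taken over unchanged, the value at B3LYP/def2-SVP would lie 8.5 kcal/mol from the one at B3LYP-D3(BJ)/def2-SVP.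

How often such an estimate holds was counted on some computed cases of the class; for further cases it may hold less often.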